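What has to happen to the bonds when this methyl-bearing bicyclic ether gives a new ring and a hydrogen molecule: `C[C@H:1]1O[CH2:8][C@H:3]2C[C@H:2]21>>C[C:1]1=[CH:2]C[CH:3]=[CH:8]O1.[H][H]`?

Start with the bonds to be made and broken: H1-H8 has to form, and C1-H1, C8-H8 and C3-C2 have to break. The steps of its class are taken from two public data sets and computed anew: those in which the same pattern of bonds between the same elements forms, breaks and changes in order.

Now read the reactant atom by atom, `C[C@H:1]1O[CH2:8][C@H:3]2C[C@H:2]21`. C1 carries a methyl group, the ring oxygen, C2 and the hydrogen H1. C8 is a methylene carbon: it carries the same ring oxygen, C3, H8 and a second hydrogen that stays in place. C2 and C3 each carry one hydrogen, and with an unlabelled methylene carbon they make up a cyclopropane ring. That ring shares C3-C2 with a five-membered ring of C1, the oxygen, C8, C3 and C2. H1 and H8 therefore stand on the two carbons bonded to the ring oxygen, and the oxygen keeps both of these carbon neighbours.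

In this step C1 gives up H1 and C8 gives up H8, and the two hydrogen atoms leave as the hydrogen molecule `[H][H]`. At the saddle point the reacting atoms form a ring of six atoms: H1, C1, C2, C3, C8 and H8.

With C3-C2 gone, the two rings of the reactant merge into a single six-membered ring, `C[C:1]1=[CH:2]C[CH:3]=[CH:8]O1`, made of the oxygen, C1, C2, the methylene carbon, C3 and C8. C1-C2 rises to a double bond, and C8-C3 rises to a double bond. C1 now bears the methyl group and the oxygen and no hydrogen, C8 bears the oxygen and one hydrogen, and the methylene carbon stands between C2 and C3.

Barriers from the minimum at the reactant end of the path, in electronic energy, in the gas phase, on geometries optimised at B3LYP-D3(BJ)/def2-SVP.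

Between M06-2X/def2-TZVP and ωB97M-V/def2-TZVP this step's barrier moves by -0.4 kcal/mol: from 83.9 kcal/mol to 83.5 kcal/mol.

Of its class 35 steps are computed alike: for them that move has a median of +1.0 kcal/mol, and eight of ten lie between -0.7 kcal/mol and +2.0 kcal/mol: this step lies inside that span.

The barrier at M06-2X/def2-TZVP with the class's median added came within 1.7 kcal/mol of the barrier at ωB97M-V/def2-TZVP in eight of ten or more of these steps: allow for as much on a next step of the class.

On this step itself 83.9 kcal/mol with the median added gives 84.9 kcal/mol, 1.4 kcal/mol from the 83.5 kcal/mol at ωB97M-V/def2-TZVP: within that allowance; taken as it is, the barrier at M06-2X/def2-TZVP misses that at ωB97M-V/def2-TZVP by 0.4 kcal/mol; this step is one of the 35 steps counted.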